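Let us put the step on the board: `CO[C:8]1=[CH:5][C:4](=O)[C@@H:6]1Cl>>CO/[C:8]([CH:5]=[C:4]=O)=[CH:6]/Cl`. C4-C6 breaks. C4-C5 rises to a double bond. C8-C6 rises to a double bond. C5-C8 drops to a single bond. That is one bond to break and three bonds that change their order between atoms already joined, and nothing on our list joins two atoms that were apart.

The step drawn here, read from left to right, is an electrocyclic ring opening of a cyclobutenone to a vinylketene.

Let us read the left-hand structure slowly. It holds a four-membered ring. C4 carries the carbonyl oxygen. C8 carries the methoxy group and shares the ring double bond with C5. C6 carries a chlorine and a hydrogen, and it is joined to both C4 and C8.

Now the right-hand structure. The ring is gone, and an open chain runs from the oxygen through C4 and C5 to C8. The methoxy group stays on C8 and the chlorine stays on C6. C6 now has C8 as its one carbon neighbour. C4 keeps its oxygen on both sides.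

What is open on our board? How high is the barrier on the way from left to right? Where along the path does the transition state lie? Do the four bonds change in a single stage, or in separate stages, one after the other? And where does the right-hand end stand in energy against the left-hand end?

To walk the path we need our terms. The level is B3LYP-D3(BJ)/def2-SVP in the gas phase and the energies are given in electronic energy, unless something else is named; a barrier is counted from the minimum at the reactant end of the path. By bond order is meant the Wiberg bond order in the IAO basis.

We walk from the left-hand end and keep our eyes on the one bond that breaks, the ring bond between the carbonyl carbon and the carbon with the chlorine. Here is our stop on the climb. 23% into the stretch of the path in which the bonds change, the electronic energy at B3LYP-D3(BJ)/def2-SVP in the gas phase stands at 20.1 kcal/mol above the minimum at the reactant end of the path; C4-C6 is 1.86 Å long (bond order 0.70).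

Next we turn to the progress of that same bond along the stretch. C4-C6 reaches half of its change at 47% of the stretch of the path in which the bonds change. And how do the four bonds share the path? Along the path the bonds change in one stage.

Now the top of the climb, and the question of its place. The transition state lies at 58% of the stretch of the path in which the bonds change. Judged by how far the bond changes have come, the transition state is late. The saddle point carries a 29.8 kcal/mol barrier in electronic energy above the minimum at the reactant end of the path at B3LYP-D3(BJ)/def2-SVP in the gas phase. Beside it on the board we write a 32.8 kcal/mol barrier in electronic energy above the minimum at the reactant end of the path at ωB97M-V/def2-TZVP//B3LYP-D3(BJ)/def2-SVP in the gas phase.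

Past the saddle point we stop once more and look at the same bond. 75% into the stretch of the path in which the bonds change, the electronic energy at B3LYP-D3(BJ)/def2-SVP in the gas phase stands at 27.8 kcal/mol above the minimum at the reactant end of the path; C4-C6 is 2.35 Å long (bond order 0.22). The point at 75% of that stretch is not the path's end: its energy stands 23.5 kcal/mol above the minimum at the product end of the path. The calculation finds a reaction energy in electronic energy between the minima at the two ends of the path at B3LYP-D3(BJ)/def2-SVP in the gas phase that comes to 4.3 kcal/mol.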